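`CO[CH:4]=[C:2]=O.C1CO[CH:5]=[CH:6]C1`

Two bonds have to be made here, C4-C5 and C2-C6, and no bond is cut outright. The partners are `CO[CH:4]=[C:2]=O` and `C1CO[CH:5]=[CH:6]C1`. C4 carries the methoxy group and a hydrogen, and it is doubly bonded to C2, the carbonyl carbon. In the other molecule C5 sits next to the ring oxygen and is doubly bonded to C6, inside a six-membered ring. C4-C2 drops to a single bond and C6-C5 drops to a single bond on the way to `CO[C@H:4]1[C:2](=O)[C@H:6]2CCCO[C@@H:5]12`. In that product a four-membered ring of C4, C2, C6 and C5 is fused to the six-membered ring, and the carbonyl group stays on C2.

For anyone planning to quote a barrier for this ring closure, the practical questions are plain. How high is the saddle point above the two free molecules? How does that height read when the same structures are handed to another level? What does the reaction energy look like across the same set of levels?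

One convention has to be fixed before any energy: barriers are counted from the separated molecules; unless something else is named they are given in electronic energy, in the gas phase, at B3LYP-D3(BJ)/def2-SVP. The saddle point and the minima on both sides were optimised there, and every other level is a single point on those structures. At the geometry's own level the calculation finds a 0.1 kcal/mol barrier in electronic energy above the separated molecules at B3LYP-D3(BJ)/def2-SVP in the gas phase.

Now the other levels, one name after another. Leaving the same structures untouched, the next level returns a 6.8 kcal/mol barrier in electronic energy above the separated molecules at B3LYP/def2-SVP//B3LYP-D3(BJ)/def2-SVP in the gas phase. After that comes a 2.9 kcal/mol barrier in electronic energy above the separated molecules at M06-2X/6-31G(d)//B3LYP-D3(BJ)/def2-SVP in the gas phase. The fourth entry is a 3.9 kcal/mol barrier in electronic energy above the separated molecules at ωB97X-D/def2-SVP//B3LYP-D3(BJ)/def2-SVP in the gas phase. The fifth is a 6.6 kcal/mol barrier in electronic energy above the separated molecules at ωB97X-D/def2-TZVP//B3LYP-D3(BJ)/def2-SVP in the gas phase.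

The reaction energies deserve their own look, in the same order. The geometry's own level has a reaction energy of -29.5 kcal/mol in electronic energy between the separate, relaxed molecules of the two sides at B3LYP-D3(BJ)/def2-SVP in the gas phase. Next stands a reaction energy of -22.5 kcal/mol in electronic energy between the separate, relaxed molecules of the two sides at B3LYP/def2-SVP//B3LYP-D3(BJ)/def2-SVP in the gas phase. Then there is a reaction energy of -34.3 kcal/mol in electronic energy between the separate, relaxed molecules of the two sides at M06-2X/6-31G(d)//B3LYP-D3(BJ)/def2-SVP in the gas phase. The computed values for the remaining two levels are a reaction energy of -35.7 kcal/mol in electronic energy between the separate, relaxed molecules of the two sides at ωB97X-D/def2-SVP//B3LYP-D3(BJ)/def2-SVP in the gas phase and a reaction energy of -29.0 kcal/mol in electronic energy between the separate, relaxed molecules of the two sides at ωB97X-D/def2-TZVP//B3LYP-D3(BJ)/def2-SVP in the gas phase.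

What is left is the shift of each barrier against the geometry's own level. Going from B3LYP-D3(BJ)/def2-SVP to B3LYP/def2-SVP//B3LYP-D3(BJ)/def2-SVP, in electronic energy in the gas phase, raises the barrier, counted from the separated molecules, by 6.8 kcal/mol. Going from B3LYP-D3(BJ)/def2-SVP to M06-2X/6-31G(d)//B3LYP-D3(BJ)/def2-SVP, in electronic energy in the gas phase, raises the barrier, counted from the separated molecules, by 2.9 kcal/mol. Going from B3LYP-D3(BJ)/def2-SVP to ωB97X-D/def2-SVP//B3LYP-D3(BJ)/def2-SVP, in electronic energy in the gas phase, raises the barrier, counted from the separated molecules, by 3.8 kcal/mol. Going from B3LYP-D3(BJ)/def2-SVP to ωB97X-D/def2-TZVP//B3LYP-D3(BJ)/def2-SVP, in electronic energy in the gas phase, raises the barrier, counted from the separated molecules, by 6.5 kcal/mol.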